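`CC(=O)[CH:5]=[N+:8]=[N-:3].COC(=O)[C:7]#[C:1]C(F)(F)F`

Five reacting atoms make up the ring of the transition state, the ring in which the bonds change: C5, N8, N3, C7 and C1. Where does each of them come from? You can read that off the reaction as drawn: `CC(=O)[CH:5]=[N+:8]=[N-:3].COC(=O)[C:7]#[C:1]C(F)(F)F>>COC(=O)[C:7]1=[C:1](C(F)(F)F)[C@H:5](C(C)=O)[N:8]=[N:3]1`. As drawn, from left to right, this step is a 1,3-dipolar cycloaddition of a diazo compound to an alkyne.

Take the left-hand molecule, `CC(=O)[CH:5]=[N+:8]=[N-:3]`, and follow its chain of three atoms. C5 carries one hydrogen and an acetyl group, and a double bond joins it to N8. N8 bears a formal positive charge and is joined by a further double bond to the terminal N3, which bears a formal negative charge. What about the partner? In `COC(=O)[C:7]#[C:1]C(F)(F)F` you have a triple bond between C7 and C1, and neither of these carbons carries a hydrogen. C7 bears a methyl ester group, and C1 bears a trifluoromethyl group.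

Now, which ends are joined? Look at the labels: C5 bonds to C1, and N3 bonds to C7. So two new bonds form, C5-C1 and N3-C7, and they tie both ends of the three-atom chain to the two alkyne carbons. What happens to the bonds already there? C5-N8 drops to a single bond, and C1-C7 drops to a double bond.

What is new in the product, `COC(=O)[C:7]1=[C:1](C(F)(F)F)[C@H:5](C(C)=O)[N:8]=[N:3]1`? It holds a five-membered ring with two adjacent nitrogens, and both formal charges are gone. C5 is now a ring carbon with four different substituents, and it keeps its hydrogen and its acetyl group. In this class two molecules meet at the saddle point; level, geometries and harmonic frequencies: B3LYP-D3(BJ)/def2-SVP; ideal gases, 298.15 K, 1 atm each; barriers count from the separated molecules. From electronic to Gibbs free energy a barrier adds three changes: zero-point energy, thermal enthalpy, and entropy times minus the temperature. This reaction's barrier: 6.8 kcal/mol in electronic energy, 21.0 kcal/mol in free energy; the correction is +14.2 kcal/mol. Two molecules become one unit at the saddle point, so free motion turns into vibration: the entropy term alone comes to +13.8 kcal/mol. Over 227 counted reactions of the class: a median of +12.8 kcal/mol, +11.6 kcal/mol to +14.4 kcal/mol for four in five; here it lies inside that range. Adding 12.8 kcal/mol to the electronic barrier of each of these reactions gave the one in free energy to within 1.6 kcal/mol in at least four cases in five: the margin to keep. Here: 19.6 kcal/mol by the sum, 21.0 kcal/mol by the calculation: 1.4 kcal/mol apart, inside the margin.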